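Question: for the step `C[C:9]1=[CH:8][CH:7]=[C:2]([N+](=O)[O-])[CH2:6][CH2:11]1.[CH2:5]=[CH2:13]>>C[c:9]1[cH:8][cH:7][c:2]([N+](=O)[O-])[cH:6][cH:11]1.[CH3:5][CH3:13]`, what barrier does the calculation give at each of three levels, and how far does the number differ from level to level?

Two bonds have to be made, H6-C5 and H11-C13, and two have to be broken, H6-C6 and C11-H11. H6 is one of the two hydrogens on C6, and H11 is one of the two on C11. These two ring carbons of `C[C:9]1=[CH:8][CH:7]=[C:2]([N+](=O)[O-])[CH2:6][CH2:11]1` are bonded to each other, and the hydrogens end up on the two carbons of the alkene `[CH2:5]=[CH2:13]`: the former H6 on C5 and the former H11 on C13. The step drawn here, read from left to right, is a transfer of two hydrogens from a dihydroarene to an alkene, drawn as one step.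

The ring of `C[C:9]1=[CH:8][CH:7]=[C:2]([N+](=O)[O-])[CH2:6][CH2:11]1` has six atoms. C9 bears the methyl group and C2 the nitro group, with double bonds drawn between C9 and C8 and between C7 and C2. C6 is bonded to C2, and C11 is bonded to C9. On the other partner, C5-C13 drops to a single bond, which gives `CC`. The ring, stripped of H6 and H11, is that of `C[c:9]1[cH:8][cH:7][c:2]([N+](=O)[O-])[cH:6][cH:11]1`, with the methyl group still on C9 and the nitro group still on C2.

How high does the saddle point of this step lie above the complex of the two partners? How far does that number differ when the structures stay as they are and the level is changed? The saddle point and the minima on both sides were optimised at B3LYP-D3(BJ)/def2-SVP, the geometry's own level. Both B3LYP-D3(BJ)/6-31G(d) and B3LYP-D3(BJ)/def2-TZVP are single points on those structures. What follows is electronic energy at B3LYP-D3(BJ)/def2-SVP in the gas phase, with each barrier counted from the complex of the two partners, wherever nothing else is named.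

The shifts from the geometry's own level come ahead of the barriers. In the calculation, in electronic energy in the gas phase, the change from B3LYP-D3(BJ)/def2-SVP to B3LYP-D3(BJ)/6-31G(d)//B3LYP-D3(BJ)/def2-SVP raises the barrier, counted from the complex of the two partners, by 2.0 kcal/mol. For the remaining single point, in electronic energy in the gas phase, the change from B3LYP-D3(BJ)/def2-SVP to B3LYP-D3(BJ)/def2-TZVP//B3LYP-D3(BJ)/def2-SVP raises the barrier, counted from the complex of the two partners, by 2.4 kcal/mol.

Which barrier stands at each level? As computed, keeping the structures of the saddle point and of the minima on both sides as B3LYP-D3(BJ)/def2-SVP gave them, the barrier in electronic energy above the complex of the two partners in the gas phase is 27.5 kcal/mol at B3LYP-D3(BJ)/def2-SVP, 29.5 kcal/mol at B3LYP-D3(BJ)/6-31G(d) and 29.9 kcal/mol at B3LYP-D3(BJ)/def2-TZVP.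

What does the whole step come to between its two ends? The step comes out with a -37.9 kcal/mol reaction energy between the minima at the two ends of the path, in electronic energy at B3LYP-D3(BJ)/def2-SVP in the gas phase. The first single point gives a -38.6 kcal/mol reaction energy between the minima at the two ends of the path, in electronic energy at B3LYP-D3(BJ)/6-31G(d)//B3LYP-D3(BJ)/def2-SVP in the gas phase. The second single point gives a -36.9 kcal/mol reaction energy between the minima at the two ends of the path, in electronic energy at B3LYP-D3(BJ)/def2-TZVP//B3LYP-D3(BJ)/def2-SVP in the gas phase.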